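`[CH:3](/[C:4](=[O:1])[NH:5][c:2]1cc2c(n(C)c1=[O:7])cc(NCCN(C)C)nc2)=C\c1ccccc1`

On C4 sit O1 and the vinyl carbon C3, whose chain ends in a phenyl ring. On N5 sit H5 and the ring carbon C2, and beside C2 in that pyridone ring stands the carbonyl carbon bearing O7. The pyridone is fused to a pyridine ring that carries a dimethylaminoethylamino chain. The molecule is this: `[CH:3](/[C:4](=[O:1])[NH:5][c:2]1cc2c(n(C)c1=[O:7])cc(NCCN(C)C)nc2)=C\c1ccccc1`. The motion is a turn around the carbon-nitrogen bond of an N-aryl amide. C2 and H5 trade places: C2 is on the side of O1 in the form it leaves, H5 in the form it reaches. The source of both energies and geometries is a neural network potential named OrbMol v2.

The forecaster began with the start, an ordinary secondary amide, and judged it comfortable: the ring lay almost in the amide plane, a ring hydrogen next to C2 could touch O1, H5 sat beside O7, and C3 faced only H5. It then reasoned that turning about C4-N5 would break the overlap of the nitrogen lone pair with the carbonyl, with nitrogen pyramidalising at the transition state and the axis stretching toward a single bond. The aryl ring already drew on that lone pair and the cinnamoyl chain made the carbonyl a poorer acceptor, so it placed the barrier below that of a simple alkyl amide. It allowed that the contact with O7 could partly survive at the transition state. For the end it pictured the ring pressed against the vinyl side, with C2 and C3 crowding each other, the ring forced out of plane and both contacts weakened. It mistakenly thought that H5 beside O1 added an unfavourable alignment of dipoles (the amide's N-H and C=O dipoles are then roughly opposed, which is favourable), and it judged the end clearly uphill, by a margin above that of a plain anilide.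

The potential stands in for ωB97M-V in def2-TZVPD. The energies come first. Barriers count from the first minimum, as gas-phase electronic energy. The turn costs a 19.5 kcal/mol barrier. The barrier is that of a single initial conformer. On the barrier the forecaster gave 16.0 kcal/mol, which is 3.5 kcal/mol too low. The end lies 8.7 kcal/mol above the start, and the calculation gives 10.8 kcal/mol for the reverse step. The forecast of 5.5 kcal/mol for the end minus the start ended up 3.2 kcal/mol too low.

The geometry follows. C4-N5 comes to 1.46 Å in the transition state, against 1.37 Å in the form it leaves and 1.38 Å in the form it reaches. The guess for the axis at the transition state, 1.43 Å, was 0.03 Å too short. The total of the bond angles around N5 is 360° in the form it leaves, about 335° at the saddle and 355° in the form it reaches. At the transition state both groups on N5 lean toward O1, one on each face of the carbonyl plane. The turn itself reads from the torsions. At the transition state the torsion angle O1-C4-N5-H5 comes to 53°; it is about 180° in the form it leaves and about -10° in the form it reaches. The dihedral angle O1-C4-N5-C2 is about 0° in the form it leaves, -70° in the transition structure and about -160° in the form it reaches. The neighbouring bonds on C4 come next. In the form it leaves C4-O1 is 1.22 Å, at the transition state 1.20 Å, in the form it reaches 1.22 Å. C4-C3 is 1.47 Å at the saddle, against 1.49 Å in the form it leaves and 1.49 Å in the form it reaches. The last distance concerns the carbonyl beside C2. In the form it leaves H5···O7 is 2.1 Å, at the saddle point 3.7 Å, in the form it reaches 3.2 Å. The motion reaches past the axis. The group joined through C2-N5 turns as well. Only one of the two ways over the top was calculated.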